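Look at the groups first, in `COC(=O)[N-:6]/[N+:1](C)=[N:9]/C.CCO[C:3]#[CH:4]>>CCO[C:3]1=[CH:4][N:9](C)[N:1](C)[N:6]1C(=O)OC`. N1, the middle nitrogen of the three, carries a methyl group and the formal positive charge. N9 at one end carries a methyl group. N6 at the other end carries the formal negative charge and a methoxycarbonyl group. On the alkyne, C3 bears the ethoxy group and C4 a hydrogen.

Which bonds change? N9-C4 and N6-C3 form, and a ring of five atoms closes. N9-N1 drops to a single bond, and C3-C4 drops from a triple to a double bond. The step drawn here, read from left to right, is a 1,3-dipolar cycloaddition of an azimine to an alkyne.

How high should the barrier be? The forecaster reasoned that the nitrogen-nitrogen pi bond of the dipole was weak. It expected the polarized, electron-rich alkyne to give a small frontier orbital gap. Bending the alkyne should cost energy, and the methyl groups on N1 and N9 should cost some too.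

How much energy should the step release? The forecaster reasoned that two carbon-nitrogen sigma bonds would replace a carbon-carbon pi bond and a nitrogen-nitrogen pi bond. It thought the azimine was a high-energy dipole. Lone-pair repulsion among the three adjacent ring nitrogens should offset part of this gain.

What does the saddle point cost? Barriers are counted from the separated molecules; unless something else is named they are given in electronic energy, in the gas phase, at ωB97M-V/def2-TZVP//B3LYP-D3(BJ)/def2-SVP. The calculation gives a 12.9 kcal/mol barrier in electronic energy above the separated molecules at ωB97M-V/def2-TZVP//B3LYP-D3(BJ)/def2-SVP in the gas phase. The blind forecast of 14.0 kcal/mol for the barrier in electronic energy above the separated molecules at ωB97M-V/def2-TZVP//B3LYP-D3(BJ)/def2-SVP in the gas phase was 1.1 kcal/mol too high, which counts as a hit.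

Does the starting point of the count matter? The other starting point is the complex, and it has a 21.6 kcal/mol barrier in electronic energy above the complex of the two partners at ωB97M-V/def2-TZVP//B3LYP-D3(BJ)/def2-SVP in the gas phase. For the two zeros, counted from the complex of the two partners the barrier in electronic energy at B3LYP-D3(BJ)/def2-SVP in the gas phase is 11.5 kcal/mol higher than counted from the separated molecules. One caution: in a basis of this size each partner borrows the other's basis functions once the two are close, which lowers the complex and the transition state by a few kcal/mol against the separated molecules (basis-set superposition).

What do other levels give on the same geometries? The level of the geometries itself yields a 5.3 kcal/mol barrier in electronic energy above the separated molecules at B3LYP-D3(BJ)/def2-SVP in the gas phase. In the first comparison, going from B3LYP-D3(BJ)/def2-SVP to M06-2X/def2-TZVP//B3LYP-D3(BJ)/def2-SVP, in electronic energy in the gas phase, raises the barrier, counted from the separated molecules, by 8.8 kcal/mol. In the second comparison, going from B3LYP-D3(BJ)/def2-SVP to PBE0-D3(BJ)/def2-SVP//B3LYP-D3(BJ)/def2-SVP, in electronic energy in the gas phase, moves the barrier, counted from the separated molecules, by 0.6 kcal/mol, which counts as about the same.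

Where does the step lead? The step has a -68.9 kcal/mol reaction energy in electronic energy between the separate, relaxed molecules of the two sides at ωB97M-V/def2-TZVP//B3LYP-D3(BJ)/def2-SVP in the gas phase. For this quantity, the blind forecast of -48.0 kcal/mol for the reaction energy in electronic energy between the separate, relaxed molecules of the two sides at ωB97M-V/def2-TZVP//B3LYP-D3(BJ)/def2-SVP in the gas phase was 20.9 kcal/mol too high. The path has a -49.2 kcal/mol reaction energy in electronic energy between the minima at the two ends of the path at ωB97M-V/def2-TZVP//B3LYP-D3(BJ)/def2-SVP in the gas phase. It also has a -48.1 kcal/mol reaction energy in electronic energy between the minima at the two ends of the path at B3LYP-D3(BJ)/def2-SVP in the gas phase.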